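`O=[C:5]=[CH:9]Br.COC(=O)OC[CH:8]=[O:1]>>COC(=O)OC[C@@H:8]1[C@H:9](Br)[C:5](=O)[O:1]1`

`CO[CH:9]=[C:5]=O.COC(=O)OC[CH:8]=[O:1]>>COC(=O)OC[C@@H:8]1[C@H:9](OC)[C:5](=O)[O:1]1`

The two reactions shown share their class: either one, taken from left to right as drawn, is a [2+2] cycloaddition of a ketene with a carbonyl compound to a beta-lactone.

The single change between the two structures is the group on C9: a bromine atom in the bromo member, a methoxy group in the methoxy member. The left-hand side of each reaction holds two separate molecules, a ketene and an aldehyde. In the ketene, C9 is double-bonded to C5, and C5 is double-bonded to its own oxygen. The aldehyde is the same molecule in both members: C8 is double-bonded to O1 and carries a methylene group, which in turn bears a methyl carbonate group. The right-hand side of each reaction holds one molecule, a beta-lactone with a four-membered ring of C5, C9, C8 and O1. For both members, the right-hand side has two bonds that the left-hand side lacks: C9-C8 forms and C5-O1 forms. No bond breaks outright as drawn. C9-C5 drops to a single bond, and C8-O1 drops to a single bond. The changed group sits directly on C9, an atom whose bonds change, on both sides of the reaction. On the left-hand side, C9 is the ketene carbon that bears it. On the right-hand side, C9 is the ring carbon between C8 and C5, and it still bears the group.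

Which member has the lower, that is the more negative, reaction energy is said only for differences above 1.0 kcal/mol; a reaction energy is, for both members, the difference between the separate, relaxed molecules of the two sides, left-hand side subtracted from right-hand side; the level B3LYP-D3(BJ)/def2-SVP and electronic energy are common to the four reaction energies; structures are not part of the comparison: reactants and products are the gas-phase ones in both media.

In the gas phase the reaction energy of the bromo member is -36.2 kcal/mol and that of the methoxy member -42.8 kcal/mol: a difference of 6.6 kcal/mol, and the methoxy member lies lower.

In a conductor-like polarizable continuum model of acetonitrile, -35.7 kcal/mol is computed as the reaction energy of the bromo member, -41.3 kcal/mol as that of the methoxy member: the methoxy member is lower in reaction energy by 5.6 kcal/mol.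

Subtracting the bromo member's reaction energy from the methoxy member's gives the energy of a formal exchange: the methoxy member's reaction forwards, the bromo member's backwards.

From the gas phase to the conductor-like model of acetonitrile, +0.5 kcal/mol is the shift of the bromo member's reaction energy and +1.5 kcal/mol that of the methoxy member's; the difference was -6.6 kcal/mol and becomes -5.6 kcal/mol: a change of 1.0 kcal/mol.

From 357 reactions of this class 461 pairs were formed and counted: this change of medium shifts a reaction energy by 0.5 kcal/mol and the difference within a pair by 0.3 kcal/mol, median sizes; in eight pairs out of ten the difference changes by at most 0.8 kcal/mol; a lower member can be named in the gas phase in 393 pairs: in the conductor-like model of acetonitrile the same member is lower in 383, the other in none, and the call is too close in 10; this pair was itself counted.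

Given a further pair from this class, no correction is applied: the difference in the gas phase is taken over in the conductor-like model of acetonitrile, and eight times out of ten that misses by 0.8 kcal/mol or less; in 383 of the 393 ranked pairs the lower member stays the same; for a single reaction energy the median shift is 0.5 kcal/mol, above the difference's 0.3 kcal/mol yet under two times that; whether the continuum model is right in itself, these counts do not say.

The rule, applied to this pair, misses by 1.0 kcal/mol, outside the 0.8 kcal/mol allowed; the ranking is the same both times: the methoxy member lies lower in the gas phase and in the conductor-like model of acetonitrile.

How often such an estimate holds was counted on some computed cases of the class; for further cases it may hold less often.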